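Exam question: follow the step `C[S:5]CC1CCC1.N#C[CH2:2][Br:3]>>C[S@+:5](CC1CCC1)[CH2:2]C#N.[Br-:3]` along its path from the reactant end to the product end and state how high its barrier is.

Answer: two bonds change, S5-C2 forms and C2-Br3 breaks, and no other bond of the drawn structures is touched. As drawn, from left to right, this step is a bimolecular alkylation of a sulfide by an alkyl halide to a sulfonium salt.

The sulfide `C[S:5]CC1CCC1` carries a four-membered carbon ring on a methylene group. Its sulfur atom, S5, is joined to two carbons: that methylene carbon and a methyl carbon. The second reactant, `N#C[CH2:2][Br:3]`, has C2 as a methylene carbon bearing the cyano group and Br3. C2 has four neighbours on both sides of the arrow: two hydrogens, the cyano carbon, and Br3 on the left, S5 on the right. On the product side, `C[S@@+:5]([CH2:2]C#N)CC1CCC1` has S5 bonded to three carbons with a formal positive charge, and `[Br-:3]` is Br3 as an ion with a formal negative charge. So the sulfur goes from two carbon neighbours to three, and neither reactant carries a formal charge. Neither the ring nor the cyano group holds a bond that changes.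

What the structures leave open is the height of the barrier and the place of the transition state on the path, and for these the calculation is needed. On the energies, the level is B3LYP-D3(BJ)/ma-def2-SVP (with p functions on hydrogen) in a conductor-like polarizable continuum model of acetonitrile and the energies are given in electronic energy, unless something else is named; a barrier is counted from the complex of the two partners; the geometries were optimised in that medium too. For the bonds, the charges are IAO charges and the bond orders are of Wiberg's kind, in the IAO basis.

The atoms to watch are S5, C2 and Br3, through the distances S5-C2 and C2-Br3 and the bond orders of both. On the computed path, at 24% of the stretch of the path in which the bonds change the electronic energy at B3LYP-D3(BJ)/ma-def2-SVP (with p functions on hydrogen) in a conductor-like polarizable continuum model of acetonitrile is 8.7 kcal/mol above the complex of the two partners, with S5-C2 at 2.72 Å (bond order 0.16), C2-Br3 at 2.27 Å (0.71). Along the path the bonds change in one stage.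

Where does the transition state lie? The transition state lies at 47% of the stretch of the path in which the bonds change. How far have S5-C2 and C2-Br3 changed in bond order there? The two forming and breaking bonds have made 47% of their change in bond order at the transition state, on average: by that measure (under 40% early, over 60% late) it is central; where it lies on the way, in per cent of the stretch, is another measure. How high does the path go at the transition state? The calculation finds a barrier of 12.6 kcal/mol in electronic energy above the complex of the two partners at B3LYP-D3(BJ)/ma-def2-SVP (with p functions on hydrogen) in a conductor-like polarizable continuum model of acetonitrile. Beside it stands a barrier of 20.9 kcal/mol in electronic energy above the complex of the two partners at ωB97M-V/def2-TZVP//B3LYP-D3(BJ)/ma-def2-SVP (with p functions on hydrogen) in a conductor-like polarizable continuum model of acetonitrile.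

Then the eye returns to S5-C2 and C2-Br3, now on the product side of the transition state. At 73% of the stretch of the path in which the bonds change the electronic energy at B3LYP-D3(BJ)/ma-def2-SVP (with p functions on hydrogen) in a conductor-like polarizable continuum model of acetonitrile is 7.5 kcal/mol above the complex of the two partners, with S5-C2 at 2.20 Å (bond order 0.68), C2-Br3 at 2.75 Å (0.17). At 73% of that stretch the path is not yet at its end: the energy there lies 15.8 kcal/mol above the minimum at the product end of the path. The step carries a -8.3 kcal/mol reaction energy in electronic energy between the minima at the two ends of the path at B3LYP-D3(BJ)/ma-def2-SVP (with p functions on hydrogen) in a conductor-like polarizable continuum model of acetonitrile.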